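`CCC[C:8]#[N+:5][S-:4].C[C:6]#[C:3]C(F)F`

One position varies in this series, the group on C8, and four groups are tried there: propyl, (methoxycarbonyl)methyl, 4-chlorophenyl and dimethoxymethyl. Before any number is worth asking for, a careful reader needs to know what the reaction does. The propyl member, as drawn, is `CCC[C:8]#[N+:5][S-:4].C[C:6]#[C:3]C(F)F>>CCC[c:8]1[n:5][s:4][c:6](C)[c:3]1C(F)F`. The partner on the left is `CCC[C:8]#[N+:5][S-:4]`, a chain of C8, N5 and S4 with a positive charge drawn on N5 and a negative charge on S4. The partner on the right, `C[C:6]#[C:3]C(F)F`, is the same in all four members: a triple bond C3-C6 with a difluoromethyl group on C3 and a methyl group on C6.

Two bonds form, C8-C3 and S4-C6, and none is drawn as breaking. The product `CCC[c:8]1[n:5][s:4][c:6](C)[c:3]1C(F)F` carries a five-membered ring. Its members, in turn, are C8, N5, S4, C6 and C3. In that ring the difluoromethyl group stays on C3, next to C8 with the varied group.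

What differs, then, and how close does it sit to the reacting atoms? Each varied group hangs on C8 itself, an end of the new bond C8-C3. Drawn side by side, the remaining starting molecules are `COC(=O)C[C:8]#[N+:5][S-:4]`, `[S-:4][N+:5]#[C:8]c1ccc(Cl)cc1` and `COC([C:8]#[N+:5][S-:4])OC`. The groups fall into three kinds by the atom that touches C8. Propyl and (methoxycarbonyl)methyl both join C8 through a methylene carbon, and the second carries its ester group on that methylene. Dimethoxymethyl joins through a carbon with two oxygens and one hydrogen. The 4-chlorophenyl group joins through a carbon of a benzene ring, with the chlorine para to C8.

Does that difference show in the height of the climb? Before any energy enters, its terms are needed: unless something else is named, barriers are counted from the complex of the two partners and given in electronic energy, in the gas phase, at ωB97M-V/def2-TZVP//B3LYP-D3(BJ)/def2-SVP. The lowest barrier in electronic energy above the complex of the two partners at ωB97M-V/def2-TZVP//B3LYP-D3(BJ)/def2-SVP in the gas phase in the series is 14.6 kcal/mol, for the dimethoxymethyl member. What of the other three? The barrier in electronic energy above the complex of the two partners at ωB97M-V/def2-TZVP//B3LYP-D3(BJ)/def2-SVP in the gas phase for the propyl member, 16.0 kcal/mol, and that for the (methoxycarbonyl)methyl member, 16.6 kcal/mol, are about the same. The remaining group brings a barrier for the 4-chlorophenyl member of 17.3 kcal/mol in electronic energy above the complex of the two partners at ωB97M-V/def2-TZVP//B3LYP-D3(BJ)/def2-SVP in the gas phase. Across the four, the calculation finds a range of 2.7 kcal/mol between the lowest and the highest value of the barrier in electronic energy above the complex of the two partners at ωB97M-V/def2-TZVP//B3LYP-D3(BJ)/def2-SVP in the gas phase in the series.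

Four numbers do not yet say what travels with them, and a sceptic takes the candidates one at a time. The reaction energy comes next. In rising order of the reaction energy in electronic energy between the minima at the two ends of the path at ωB97M-V/def2-TZVP//B3LYP-D3(BJ)/def2-SVP in the gas phase: the dimethoxymethyl member, -83.5 kcal/mol, and the (methoxycarbonyl)methyl member, -82.6 kcal/mol, about the same; the 4-chlorophenyl member, -80.9 kcal/mol; the propyl member, -78.1 kcal/mol. Does the reaction energy go along with the barrier here?

Among the four members, in two of the three pairs that differ in both, the lower barrier in electronic energy above the complex of the two partners at ωB97M-V/def2-TZVP//B3LYP-D3(BJ)/def2-SVP in the gas phase goes with the lower reaction energy between the minima at the two ends of the path, in the other one with the higher: the two do not go one way together; in one further pair the barrier differs though the reaction energy does not.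

Next come the two new bonds at the saddle point. The bond orders are of Wiberg's kind, in the IAO basis, at B3LYP-D3(BJ)/def2-SVP. Where on the path does the saddle point stand? The transition state is early in all four members. How far have the forming bonds come, member by member? On average the two forming bonds stand at 19% of their change in bond order at the transition state of the propyl member, and on average the two forming bonds stand at 18% of their change in bond order at the transition state of the (methoxycarbonyl)methyl member. On average the two forming bonds stand at 19% of their change in bond order at the transition state of the 4-chlorophenyl member, and on average the two forming bonds stand at 17% of their change in bond order at the transition state of the dimethoxymethyl member.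

An average can hide a split, so each bond has to be seen alone. C8-C3 stands at 18% of its change in bond order at the transition state of the 4-chlorophenyl member, and S4-C6 stands at 20% of its change in bond order. Do those two values mark a lead for S4-C6? At the transition state of the 4-chlorophenyl member, S4-C6 and C8-C3 are about equally far along. The same question goes to the dimethoxymethyl member. C8-C3 stands at 18% of its change in bond order at the transition state of the dimethoxymethyl member, and S4-C6 stands at 17% of its change in bond order. C8-C3 and S4-C6 are about equally far along at the transition state of the dimethoxymethyl member.

One measure remains: how evenly do both bonds change across the four? The calculation assigns a synchronicity of 0.96 at the transition state of the propyl member and a synchronicity of 0.95 at the transition state of the (methoxycarbonyl)methyl member. Beside them stand a synchronicity of 0.95 at the transition state of the 4-chlorophenyl member and a synchronicity of 0.99 at the transition state of the dimethoxymethyl member.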